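Start with the drawing, and look at which groups sit on the reacting atoms: `CC(=O)[N-:7][N+:5](C)=[CH2:1].CC(=O)N[CH:6]=[CH2:2]>>CC(=O)N[C@H:6]1[CH2:1][N:5](C)[N:7](C(C)=O)[CH2:2]1`. The step drawn here, read from left to right, is a 1,3-dipolar cycloaddition of an azomethine imine to an alkene. What is the dipole? It is `[CH2:1]=[N+:5](C)[N-:7]C(C)=O`, a chain of three atoms: C1, N5 and N7. C1 is a methylene end, joined by a double bond to N5. N5 carries a methyl group and the formal positive charge. N7, joined to N5 by a single bond, carries an acetyl group and the formal negative charge. And the alkene? It is `[CH2:2]=[CH:6]NC(C)=O`, with its double bond between C6 and C2. C6 bears one hydrogen and the acetamido group, attached through that group's nitrogen, and C2 is a methylene end. Which bonds change, then? You join C1 to C6, and the new bond C1-C6 forms. You join N7 to C2, and the new bond N7-C2 forms. In the same step, C1-N5 drops to a single bond, and C6-C2 drops to a single bond. What is new in the product, `CC(=O)N[C@H:6]1[CH2:1][N:5](C)[N:7](C(C)=O)[CH2:2]1`? You now have a five-membered ring, and both formal charges are gone. C1 and C2 are ring methylene groups, C6 bears the acetamido group and its hydrogen, N5 bears its methyl group, and N7 bears its acetyl group. B3LYP-D3(BJ)/def2-SVP for energies, geometries and harmonic frequencies alike, ideal gases at 298.15 K and 1 atm each; in this class two molecules meet at the saddle point, and barriers count from the separated molecules. From electronic to Gibbs free energy a barrier adds three changes: zero-point energy, thermal enthalpy, and entropy times minus the temperature. This step's barrier is 8.6 kcal/mol in electronic energy and 23.6 kcal/mol in free energy: a correction of +15.0 kcal/mol. By itself the entropy term is +14.3 kcal/mol: two molecules that moved freely are one unit at the saddle point, and that motion is now vibration. +14.6 kcal/mol is the median correction over 101 of the class's steps, and +13.8 kcal/mol to +15.4 kcal/mol holds four in five of them; the step told here lies inside that range. The rule to carry over: electronic barrier plus 14.6 kcal/mol gives the barrier in free energy, within 0.8 kcal/mol for at least four in five counted steps. Checked on this step itself: 23.2 kcal/mol from the rule, 23.6 kcal/mol from the calculation, a distance of 0.4 kcal/mol, inside the margin.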